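Two bonds have to be made in `COC(=O)Oc1cccc([C:7]#[N+:8][S-:3])c1.C[CH:1]=[CH2:4]>>COC(=O)Oc1cccc([C:7]2=[N:8][S:3][CH2:4][C@H:1]2C)c1`: C7-C1 and S3-C4. No bond has to be broken outright: C1-C4 drops to a single bond, and C7-N8, drawn triple in the reactant, is drawn double in the product. The chain C7, N8, S3 of the aryl partner carries formal charges, a plus on N8 and a minus on S3, and the two ends of that chain are the atoms that take up new bonds. C7 holds the aryl ring and its triple bond to N8; S3 holds its single bond to N8 and nothing else. The other partner is propene, whose C1 bears the methyl group and one hydrogen and whose C4 is the methylene end. The bookkeeping at each atom can be read off the drawing. C7 gives up one bond of its triple bond for the new bond to C1, and C1 gives up one bond of its double bond for that same new bond. C4 then has a valence free for the new bond to S3. S3, now holding two single bonds, carries no formal charge, and N8, with a double bond and a single bond, carries none either, so the product is free of formal charges. The drawing places the methyl-bearing C1 on C7 and the methylene end C4 on S3. C1 thereby becomes a stereocentre with four different groups: hydrogen, methyl, C7 and C4. The product holds a five-membered ring of three carbons, one nitrogen and one sulfur, and the nitrogen-sulfur link is present on both sides of the arrow. The methyl carbonate group stands meta to C7 on the aryl ring, and no bond of it or of the ring changes. Both new bonds form in the same step.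

Each number in a solvent rests on single points at the gas-phase geometries, in electronic energy at B3LYP-D3(BJ)/def2-SVP, and is set against the gas phase; the barrier is counted from the complex of the two partners; up to 0.5 kcal/mol counts as about the same. The calculation gives a barrier of 14.1 kcal/mol in the gas phase. The conductor-like model raises the barrier by 0.9 kcal/mol in acetonitrile and raises it by 0.4 kcal/mol in toluene: the second counts as about the same as in the gas phase. SMD raises the barrier by 0.9 kcal/mol in acetonitrile and raises it by 0.6 kcal/mol in toluene. For each solvent the two continuum models, the conductor-like one and SMD, give barriers within 0.5 kcal/mol of each other. Charges are IAO charges. The labelled atoms as drawn are C7, N8 and S3 of the aryl partner and C1 and C4 of propene, where C7-C1 and S3-C4 form, C1-C4 drops to a single bond and C7-N8 goes from a drawn triple bond to a drawn double bond. The labelled atoms bear about as much charge, whatever its sign, at the transition state as at the reactant end of the path. In every 100 steps computed alike whose labelled atoms bear about as much charge, signs aside, at the transition state, acetonitrile in the conductor-like model lowers the barrier in 46, raises it in 18 and leaves it about the same in 36: this step belongs to the 18 with the higher barrier; in SMD acetonitrile raises this step's barrier.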